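I start with the bonds, and here is the step: `[CoH:3]<-1(<-[CH2:2]=[CH:5]1CN1CCc2c(ccc3c2[C@@H](C1)CCC3)Cl)(<-[P:4](C)(C)C)(<-[C-]#[O+])<-[C-]#[O+]>>[Co:3](<-[P:4](C)(C)C)(<-[C-]#[O+])(<-[C-]#[O+])[CH2:2][CH2:5]CN1C[C@@H]2c3c(CCC2)ccc(c3CC1)Cl`. C5-H3 forms, and Co3-H3 and Co3-C5 pass into an agostic contact. What happens here is a hydride shift from cobalt to the inner carbon of a bound alkene. I look at what cobalt carries. H3 sits on Co3, and C2 and C5 form the alkene held side-on. C5 carries a methylene that ends in a tricyclic ring amine with a chlorine on its benzene ring. The ligands on Co3 at the start include trimethylphosphine and two carbon monoxide ligands. At the start the alkene is already lined up with the bond from Co3 to H3. At the start P4 stands beside H3 on Co3, and at the end it still stands beside H3. Behind both energies and geometries stands OrbMol v2, which is a neural network potential; OrbMol v2 aims to copy ωB97M-V/def2-TZVPD, and a small network taught at this level on like steps corrected both geometries and energies. It is not drawn, but at the end H3 and C5 are still held by Co3, an agostic contact. At the end C2 sits on Co3 as an alkyl carbon.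

The forecaster saw the structures, the type of step, the method and a remark on the start, but no number. The forecaster judged the metal electron-saturated at the start and expected the insertion to leave an unsaturated alkyl, a loss softened if the new carbon-hydrogen bond stayed near the metal. It reasoned that a strong carbon-hydrogen bond and a metal-carbon bond at C2 replaced the metal-hydrogen bond and the alkene pi bond while the metal gave up some of its hold, and it expected a step only modestly downhill. It judged the hydride mobile and the reorganisation minor, which pointed to a small barrier. It reasoned that the phosphine made the hydride more hydridic, yet also held the alkene tighter and added slight crowding. It expected the substituent on C5 to add only a small penalty, with the hydrogen arriving at a substituted carbon costing a little compared with ethene. It pictured a saddle point early to central and agostic in character, with Co3-H3 only slightly stretched and C5-H3 still long.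

Now I read the calculation, lengths first. At the transition state C5-H3 is 1.60 Å, at the end 1.17 Å. The forecast of 1.70 Å for C5-H3 at the saddle point turned out 0.10 Å too long. I take the metal contacts next. At the transition state Co3-H3 stands at 1.50 Å; it is 1.48 Å at the start and 1.74 Å at the end. On Co3-H3 in the transition state the forecaster offered 1.52 Å, which is 0.02 Å too long. At the transition state Co3-C5 stands at 2.12 Å; it is 2.17 Å at the start and 2.21 Å at the end. Co3-C2 is 2.06 Å at the transition state and 1.96 Å at the end. Then the carbon pair of the old alkene. C5-C2 is 1.37 Å at the start, 1.40 Å in the transition state and 1.49 Å at the end. At the saddle point Co3-P4 stands at 2.19 Å; it is 2.16 Å at the start and 2.22 Å at the end. At the transition state the angle Co3-H3-C5 comes to 86°. That completes my geometry.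

Energies next. The zero is the starting form, in gas-phase electronic energy. I find a barrier that comes to 2.5 kcal/mol. A single starting conformer stands behind the barrier. The guess for the barrier, 7.0 kcal/mol, turned out 4.5 kcal/mol too high. Counted from the start, the final form is 3.6 kcal/mol lower. For end minus start the forecast was -6.0 kcal/mol, 2.4 kcal/mol too low. I also write down 6.1 kcal/mol for the reverse step. One barrier of the step, forward or back, is near the error of the method.

Last, I list the conditions of this picture. The electronic energies include no zero-point energy, and a hydrogen moves in this step. The complex was treated as a singlet throughout. Forms with the ligands rearranged were not computed. No other reactive group of the molecule was tested. The calculation did not choose which carbon ends on cobalt; the drawing set it.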